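The forecaster could see the structures and the bonds that change, and it had none of the calculation's energies, lengths or charges. The step in question is `CC(C)Oc1ccc(-[n:9]2[n:1][n:8][c:3](C)[n:5]2)cc1>>CC(C)Oc1ccc([N-:9][N+:5]#[C:3]C)cc1.[N:8]#[N:1]`. The step drawn here, read from left to right, is a loss of dinitrogen from a 2,5-disubstituted tetrazole to a nitrile imine. In the drawn reactant the five-membered ring runs N9, N1, N8, C3, N5 and back to N9. N9 carries the aryl ring with its para isopropoxy group, and C3 carries the methyl group. C3-N8 and N9-N1 break, and N1 and N8 leave as dinitrogen with a triple bond drawn between them. The other fragment keeps N9 joined to N5 and N5 joined to C3, with C3-N5 drawn as a triple bond, a formal positive charge on N5 and a formal negative charge on N9.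

Three questions could be asked of these structures alone: how high the barrier would be, how long the two breaking bonds would be at the transition state, and where along the path that transition state would lie. The forecaster reasoned that a ring of this kind would need strong heating to lose dinitrogen. From that it inferred a figure for the barrier. The forecaster argued that the loss of the ring and the creation of a high-energy dipole would make the step uphill in electronic energy. The forecaster concluded that such an uphill fragmentation should have a late transition state. The forecaster mistakenly assumed that C3-N8 would be intrinsically weaker than N9-N1, although an N-N bond is normally weaker than a comparable C-N bond. It thought that the carbon end would benefit most from the developing triple bond. The forecaster expected C3-N8 to be more stretched than N9-N1 at the transition state.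

The optimised ring has C3-N8 at 1.36 Å at the reactant end of the path and N9-N1 at 1.33 Å. The calculation locates the saddle point of the step, with a single imaginary frequency of 436i cm-1. In that mode C3-N8 makes up 88% of the stretching of the two breaking bonds in the imaginary mode, and N9-N1 makes up 12% of the stretching of the two breaking bonds in the imaginary mode. Turning to the geometry of this saddle point, the optimised structure has C3-N8 at 1.78 Å at the transition state. The forecast of 2.05 Å for C3-N8 is 0.27 Å longer than the calculated value. For the bond at the aryl-bearing nitrogen, the same structure has N9-N1 at 2.20 Å. The forecast of 1.82 Å for N9-N1 is 0.38 Å shorter than the calculated value.

The height of the step comes next. The level is ωB97M-V/def2-TZVP//B3LYP-D3(BJ)/def2-SVP in the gas phase and the energies are given in electronic energy, unless something else is named; a barrier is counted from the minimum at the reactant end of the path. The calculation gives a barrier in electronic energy above the minimum at the reactant end of the path at ωB97M-V/def2-TZVP//B3LYP-D3(BJ)/def2-SVP in the gas phase that comes to 48.0 kcal/mol. The blind forecast of 41.0 kcal/mol for the barrier in electronic energy above the minimum at the reactant end of the path at ωB97M-V/def2-TZVP//B3LYP-D3(BJ)/def2-SVP in the gas phase lies 7.0 kcal/mol under the calculated value. For the full step the computed path has a reaction energy in electronic energy between the minima at the two ends of the path at ωB97M-V/def2-TZVP//B3LYP-D3(BJ)/def2-SVP in the gas phase that comes to 22.5 kcal/mol.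

The look of the transition state is the next matter, and here by bond order is meant the Wiberg bond order in the IAO basis, by charge the IAO charge, at B3LYP-D3(BJ)/def2-SVP. At the aryl-bearing nitrogen the calculation sets N9 with a charge of 0.16 e at the reactant end of the path beside N9 with a charge of -0.18 e at the transition state. Of the two bonds that break, the saddle point has a C3-N8 bond order of 0.54 and an N9-N1 bond order of 0.30. Among the other ring bonds, the same structure has a C3-N5 bond order of 1.89 and an N1-N8 bond order of 2.51. Along the path the bonds change in one stage, with a synchronicity of 0.88 at the transition state. Along the path N9-N1 changes before C3-N8. C3-N8 stands at 60% of its change in bond order at the transition state, and N9-N1 stands at 77% of its change in bond order. The two breaking bonds have made 69% of their change in bond order on average. The blind forecast that the transition state would be late holds: this is a late transition state.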